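`CC(C)(C)[N:8]([C:1](C)=[O:9])[SiH3:5]`

Si5-O9 has to be made and Si5-N8 has to be broken in `CC(C)(C)[N:8]([C:1](C)=[O:9])[SiH3:5]>>CC(C)(C)/[N:8]=[C:1](\C)[O:9][SiH3:5]`. As drawn, from left to right, this step is a 1,3-shift of a silyl group from nitrogen to oxygen. The reactant is a silylated acetamide: N8 bears the tert-butyl group, the silyl group through Si5, and the acyl carbon C1. C1 carries a methyl group and is double-bonded to O9, and Si5 carries three hydrogens. The product is a silyl imidate, an isomer of the reactant. In it N8 has two neighbours, the tert-butyl group and C1, and O9 has two neighbours, C1 and Si5. N8-C1, a single bond in the amide, rises to a double bond in the imidate. C1-O9 drops to a single bond, and O9 now links the carbon to silicon. Each reaction energy is taken between the reactant and the product, each at its lowest located minimum; the geometries come from B3LYP-D3(BJ)/def2-SVP and stay the same at both levels; the comparison is of electronic energies in the gas phase. For this step the calculation gives a reaction energy of -2.7 kcal/mol at M06-2X/def2-TZVP and of -1.3 kcal/mol at ωB97M-V/def2-TZVP; that is a shift of +1.4 kcal/mol. Over 198 counted steps of this class, the median shift is +0.9 kcal/mol and eight of ten fall between +0.5 kcal/mol and +1.4 kcal/mol; among those counted, this step lies at the upper end of that span. Given a further step of the class, its reaction energy at M06-2X/def2-TZVP plus 0.9 kcal/mol stands for the one at ωB97M-V/def2-TZVP, give or take 0.5 kcal/mol (how far that span reaches from its median); it is the shift's spread that the margin measures: how near either level comes to the true value is another matter. Applied to this step, the rule turns -2.7 kcal/mol into -1.8 kcal/mol (plus 0.9 kcal/mol); at ωB97M-V/def2-TZVP the calculation gives -1.3 kcal/mol; the two values lie 0.5 kcal/mol apart, inside the margin.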